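I start with the ring in which the bonds change. The step as drawn: `CC(=O)c1ccc([C@@H:8]2[CH:5]=[CH:1][CH2:9][O:7][S@@:2]2=O)cc1>>CC(=O)c1ccc(/[CH:8]=[CH:5]\[CH:1]=[CH2:9])cc1.O=[S:2]=[O:7]`. I walk round the reactant from C8 to C5, C1, C9, O7, S2 and back to C8, a six-membered ring. The aryl group with its acetyl group stands on C8. S2 carries a second oxygen outside the ring.

As drawn, from left to right, this step is a retro-hetero-Diels-Alder loss of sulfur dioxide from a sultine to a diene.

Now the bonds, one at a time. C8-S2 breaks. C9-O7 breaks. Those are the two bonds that break. C8-C5 rises to a double bond. C1-C9 rises to a double bond. C5-C1 drops to a single bond. O7-S2 rises to a double bond. The chain from C8 to C9 stays behind as the diene, and S2 leaves with both its oxygens. At the saddle point the reacting atoms form a ring of six atoms, and the shape is exo.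

I take the geometries from B3LYP-D3(BJ)/def2-SVP. The saddle point and the minima on both sides were optimised there, in gas phase. Every other level here is a single point on those geometries.

So I have open questions. How high is this barrier? How far does the number differ from level to level? Unless something else is named, an energy here is an electronic energy at B3LYP-D3(BJ)/def2-SVP in the gas phase, and a barrier is counted from the reactant at its lowest located minimum.

Shifts come first. I begin with the level that differs only in its basis set. In electronic energy in the gas phase, the change from B3LYP-D3(BJ)/def2-SVP to B3LYP-D3(BJ)/6-31G(d)//B3LYP-D3(BJ)/def2-SVP moves the barrier, counted from the reactant at its lowest located minimum, by 0.7 kcal/mol, which counts as about the same. Next I change functional and basis set at once. In electronic energy in the gas phase, the change from B3LYP-D3(BJ)/def2-SVP to M06-2X/6-311+G(d,p)//B3LYP-D3(BJ)/def2-SVP raises the barrier, counted from the reactant at its lowest located minimum, by 10.4 kcal/mol. I make one more change of that kind. In electronic energy in the gas phase, the change from B3LYP-D3(BJ)/def2-SVP to ωB97X-D/6-311+G(d,p)//B3LYP-D3(BJ)/def2-SVP raises the barrier, counted from the reactant at its lowest located minimum, by 8.5 kcal/mol.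

Now I want the barriers themselves, in the same order, with the geometry's own level in front. With the saddle point and the minima on both sides kept as optimised at B3LYP-D3(BJ)/def2-SVP, the barrier in electronic energy above the reactant at its lowest located minimum in the gas phase comes to 22.3 kcal/mol at B3LYP-D3(BJ)/def2-SVP, 21.6 kcal/mol at B3LYP-D3(BJ)/6-31G(d), 32.6 kcal/mol at M06-2X/6-311+G(d,p) and 30.8 kcal/mol at ωB97X-D/6-311+G(d,p).

That leaves the two sides of the reaction, in the same order of levels. I start with a reaction energy in electronic energy between the separate, relaxed molecules of the two sides at B3LYP-D3(BJ)/def2-SVP in the gas phase that comes to 14.4 kcal/mol. Next I note a reaction energy in electronic energy between the separate, relaxed molecules of the two sides at B3LYP-D3(BJ)/6-31G(d)//B3LYP-D3(BJ)/def2-SVP in the gas phase that comes to 12.4 kcal/mol. Then I write down a reaction energy in electronic energy between the separate, relaxed molecules of the two sides at M06-2X/6-311+G(d,p)//B3LYP-D3(BJ)/def2-SVP in the gas phase that comes to 18.1 kcal/mol. I close with a reaction energy in electronic energy between the separate, relaxed molecules of the two sides at ωB97X-D/6-311+G(d,p)//B3LYP-D3(BJ)/def2-SVP in the gas phase that comes to 11.9 kcal/mol.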